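`O=c1o[cH:8][cH:2][cH:4][c:1]1F.FC(F)(F)c1ccc([C:3]#[CH:5])cc1>>O=C1O[C@@H:8]2[CH:2]=[CH:4][C@@:1]1(F)[C:3](c1ccc(C(F)(F)F)cc1)=[CH:5]2`

`O=c1o[cH:8][cH:2][cH:4][c:1]1F.C[Si](C)(C)[C:3]#[CH:5]>>C[Si](C)(C)[C:3]1=[CH:5][C@H:8]2OC(=O)[C@:1]1(F)[CH:4]=[CH:2]2`

The pair shown is made of two reactions of a single class: from left to right as drawn, a Diels-Alder reaction of a 2-pyrone with an alkyne each time.

Same in both reactions: the left-hand side holds the fluorinated pyrone `O=c1o[cH:8][cH:2][cH:4][c:1]1F` and a terminal alkyne, and the right-hand side holds one bicyclic molecule. That bicycle is a six-membered carbon ring bridged by the carbonyl carbon and the ring oxygen of the former pyrone. Bond changes, told once for both: C1, the ring carbon that carries fluorine, is joined to alkyne carbon C3, so C1-C3 forms. C8, the ring carbon attached to the ring oxygen, is joined to alkyne carbon C5, so C8-C5 forms. No pair of atoms bonded on the left-hand side stands unbonded on the right-hand side. What is gone is multiple-bond character: C3-C5, triple on the left, is double on the right. C1-C4 and C2-C8 each drop to a single bond, and C4-C2 rises to a double bond.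

One group changes, and it stands on C3 on both sides. In the 4-(trifluoromethyl)phenyl member C3 carries a benzene ring, with the trifluoromethyl group further off at the ring position opposite C3. In the trimethylsilyl member C3 carries a silicon atom with three methyl groups. On the left the group sits on an alkyne carbon, directly on an atom whose bonds change, and C5 carries hydrogen. On the right it sits on C3, now a ring atom bonded to C1 and C5, next to the fluorine-bearing carbon.

Right-hand side less left-hand side, taken between the separate, relaxed molecules of the two sides: that is either member's reaction energy; reaction energies are ranked with their signs, the more negative being the lower, and not ranked at 1.0 kcal/mol or less apart; the structures of reactants and products were optimised once, in the gas phase, and both media use them; neither the kind of energy nor the level changes: each number is an electronic reaction energy at B3LYP-D3(BJ)/def2-SVP.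

In the gas phase the reaction energy of the 4-(trifluoromethyl)phenyl member is -37.4 kcal/mol and that of the trimethylsilyl member -36.2 kcal/mol: the 4-(trifluoromethyl)phenyl member is lower in reaction energy by 1.2 kcal/mol.

Taken in a conductor-like polarizable continuum model of toluene, the reaction energy is -36.6 kcal/mol in the 4-(trifluoromethyl)phenyl member's case and -35.0 kcal/mol in the trimethylsilyl member's, so that the 4-(trifluoromethyl)phenyl member lies 1.6 kcal/mol lower.

The difference, the trimethylsilyl member's reaction energy less the 4-(trifluoromethyl)phenyl member's, is what a formal exchange would cost or give: the trimethylsilyl member's reaction forwards together with the 4-(trifluoromethyl)phenyl member's backwards.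

On going from the gas phase to the conductor-like model of toluene the reaction energy of the 4-(trifluoromethyl)phenyl member shifts by +0.8 kcal/mol, the one of the trimethylsilyl member by +1.2 kcal/mol; that takes the difference from +1.2 kcal/mol to +1.6 kcal/mol: a change of 0.4 kcal/mol.

Within the class (533 counted pairs from 315 reactions), the median sizes are 1.1 kcal/mol for the shift of a reaction energy and 0.3 kcal/mol for the change of a difference; in eight pairs out of ten the change stays at 0.5 kcal/mol or less; 414 pairs can be ranked in the gas phase, and in the conductor-like model of toluene the ranking is unchanged in 395, reversed in none and lost, as too close, in 19; that count includes this pair.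

If a further pair from the class is to be judged, carry the difference in the gas phase over unchanged; eight times out of ten the difference in the conductor-like model of toluene lies within 0.5 kcal/mol of that; the ranking is kept in 395 of 414 ranked pairs; single reaction energies are shifted at least twice as much, 1.1 kcal/mol against 0.3 kcal/mol in the median; the counts compare one setting with the other and give no verdict on the continuum model.

This pair's own difference changes by 0.4 kcal/mol between the two settings, within the rule's 0.5 kcal/mol; in the gas phase as in the conductor-like model of toluene, the lower reaction energy belongs to the 4-(trifluoromethyl)phenyl member.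

How often such an estimate holds was counted on some computed cases of the class; for further cases it may hold less often.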